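`CCOc1ccc[n:9]c1.CC(=O)[CH2:6][Br:2]`

Notes to self on this pair. Start with what the drawing shows. N9 is the nitrogen of a six-membered ring, and the ethoxy group stands on a ring carbon separated from N9 by one other ring carbon. C6 is a methylene carbon with Br2 on one side and the carbonyl carbon of an acetyl group on the other.

The whole thing as drawn: `CCOc1ccc[n:9]c1.CC(=O)[CH2:6][Br:2]>>CCOc1ccc[n+:9]([CH2:6]C(C)=O)c1.[Br-:2]`.

The step drawn here, read from left to right, is a Menshutkin-type alkylation of an azine at nitrogen by an alkyl halide.

N9-C6 forms and C6-Br2 breaks, N9 ends with a formal positive charge in the ring, and Br2 leaves as bromide.

What would one expect from the structures alone? The forecaster reasoned that the carbonyl group next to C6 should ease the substitution. It thought a primary carbon would let N9 approach easily. The forecaster judged that the ethoxy group would leave N9 about as good a nucleophile as plain pyridine. Bromide was expected to be a good leaving group. The forecaster argued that the polar continuum should also help the charge-separated transition state. The forecaster concluded that the barrier should lie below that of an unactivated alkyl bromide.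

For the overall energy, the forecaster assumed that the polar medium would stabilise both ions. It reasoned that the stronger carbon-nitrogen bond would compensate for the lost carbon-bromine bond. The forecaster concluded that the step should end downhill in electronic energy.

Ground rules before any energy: barriers are counted from the separated molecules; the geometries were optimised in that medium too; unless something else is named they are given in electronic energy, in a conductor-like polarizable continuum model of acetonitrile, at ωB97M-V/def2-TZVP//B3LYP-D3(BJ)/ma-def2-SVP (with p functions on hydrogen).

The calculation finds a barrier of 12.8 kcal/mol in electronic energy above the separated molecules at ωB97M-V/def2-TZVP//B3LYP-D3(BJ)/ma-def2-SVP (with p functions on hydrogen) in a conductor-like polarizable continuum model of acetonitrile.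

For the height of the saddle point, the blind forecast of 15.0 kcal/mol for the barrier in electronic energy above the separated molecules at ωB97M-V/def2-TZVP//B3LYP-D3(BJ)/ma-def2-SVP (with p functions on hydrogen) in a conductor-like polarizable continuum model of acetonitrile was 2.2 kcal/mol too high.

That figure is bare electronic energy, and the other kinds of energy come next, one at a time.

With zero-point energy the climb comes to a barrier of 13.5 kcal/mol in electronic energy with zero-point energy above the separated molecules at ωB97M-V/def2-TZVP//B3LYP-D3(BJ)/ma-def2-SVP (with p functions on hydrogen) in a conductor-like polarizable continuum model of acetonitrile.

Enthalpy brings a barrier of 13.7 kcal/mol in enthalpy above the separated molecules at ωB97M-V/def2-TZVP//B3LYP-D3(BJ)/ma-def2-SVP (with p functions on hydrogen) in a conductor-like polarizable continuum model of acetonitrile.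

The harmonic free energy has a barrier of 25.1 kcal/mol in free energy (harmonic, 1 atm) above the separated molecules at ωB97M-V/def2-TZVP//B3LYP-D3(BJ)/ma-def2-SVP (with p functions on hydrogen) in a conductor-like polarizable continuum model of acetonitrile.

Treating the low modes after Grimme yields a barrier of 26.6 kcal/mol in free energy (low modes after Grimme, 1 atm) above the separated molecules at ωB97M-V/def2-TZVP//B3LYP-D3(BJ)/ma-def2-SVP (with p functions on hydrogen) in a conductor-like polarizable continuum model of acetonitrile.

The standard state of a free energy of dissolved molecules is the reference concentration at which every species is counted, whether fixed by a gas pressure or by moles per litre.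

On the molar standard state the harmonic treatment has a barrier of 23.2 kcal/mol in free energy (harmonic, 1 M) above the separated molecules at ωB97M-V/def2-TZVP//B3LYP-D3(BJ)/ma-def2-SVP (with p functions on hydrogen) in a conductor-like polarizable continuum model of acetonitrile.

With the low modes after Grimme the same standard state has a barrier of 24.7 kcal/mol in free energy (low modes after Grimme, 1 M) above the separated molecules at ωB97M-V/def2-TZVP//B3LYP-D3(BJ)/ma-def2-SVP (with p functions on hydrogen) in a conductor-like polarizable continuum model of acetonitrile.

Where does the count start? So far it has started at the separated molecules. The minimum at the reactant end of the path is the complex of the two partners, and that minimum makes a second zero.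

From that complex the calculation has a barrier of 15.3 kcal/mol in electronic energy above the complex of the two partners at ωB97M-V/def2-TZVP//B3LYP-D3(BJ)/ma-def2-SVP (with p functions on hydrogen) in a conductor-like polarizable continuum model of acetonitrile.

Its free-energy counterpart is a barrier of 16.5 kcal/mol in free energy (low modes after Grimme, 1 M) above the complex of the two partners at ωB97M-V/def2-TZVP//B3LYP-D3(BJ)/ma-def2-SVP (with p functions on hydrogen) in a conductor-like polarizable continuum model of acetonitrile.

Now where the step leads.

The products show a reaction energy of -17.9 kcal/mol in electronic energy between the separate, relaxed molecules of the two sides at ωB97M-V/def2-TZVP//B3LYP-D3(BJ)/ma-def2-SVP (with p functions on hydrogen) in a conductor-like polarizable continuum model of acetonitrile.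

The blind forecast of -8.0 kcal/mol for the reaction energy in electronic energy between the separate, relaxed molecules of the two sides at ωB97M-V/def2-TZVP//B3LYP-D3(BJ)/ma-def2-SVP (with p functions on hydrogen) in a conductor-like polarizable continuum model of acetonitrile was 9.9 kcal/mol too high.

The path has a reaction energy of -23.5 kcal/mol in electronic energy between the minima at the two ends of the path at ωB97M-V/def2-TZVP//B3LYP-D3(BJ)/ma-def2-SVP (with p functions on hydrogen) in a conductor-like polarizable continuum model of acetonitrile.

The minima show a reaction energy of -26.4 kcal/mol in electronic energy between the minima at the two ends of the path at B3LYP-D3(BJ)/ma-def2-SVP (with p functions on hydrogen) in a conductor-like polarizable continuum model of acetonitrile.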